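The bonds come first, in this step: `[RhH2+:1]<-1(<-[CH:6](=[CH2:2]1)Cc1c(noc1Cl)-c1ccccc1)(<-[P:4](C)(C)C)(<-[OH]C)<-[P:3](C)(C)C>>[RhH+:1](<-[P:3](C)(C)C)([C@H:6](Cc1c(onc1-c1ccccc1)Cl)[CH3:2])(<-[OH]C)<-[P:4](C)(C)C` C2-H1 forms while Rh1-H1 and Rh1-C2 turn into an agostic contact. As drawn, the step is an insertion of an alkene into one rhodium-hydrogen bond of a cationic dihydride. An arrow in the drawing marks a ligand atom that lends electrons to the metal, and neighbouring carbons with arrows are held side-on as one unit. The ligands on Rh1 at the start include two trimethylphosphine ligands and methanol. C6 carries a methylene that leads to an isoxazole ring, with chlorine on the ring carbon beside oxygen and phenyl on the ring carbon beside nitrogen. The alkene starts lined up with the bond from Rh1 to H1, so no turn is in the barrier. The source of both geometries and energies is a neural network potential named OrbMol v2. The system holds one positive charge overall, and no counterion was included. This is one step of the cycle, from a complex taken as formed. Forms with the ligands rearranged were not computed.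

Working from a note on the starting form, the drawing and the kind of step, with no number in hand, the forecaster took the metal for a cationic, electron-poor centre, holding the alkene mainly through donation from its pi bond, which left the alkene polarised and the hydride ready to migrate. With H1 already lined up next to C2, the forecaster saw little reorganisation ahead and pictured only a shallow saddle, H1 moving to C2 while the metal slid onto C6. Placing the metal on C6 made a secondary alkyl and pushed the side chain with the isoxazole ring toward the trimethylphosphine ligands, and the forecaster judged that this crowding lifted the barrier a little, while the strong donor phosphines and methanol kept the path easy. The product, the forecaster reasoned, gained a strong carbon-hydrogen bond and a metal-alkyl bond, lost the alkene pi bond and the side-on hold, and opened a vacant site that an agostic contact from the new methyl or a weak contact from the side chain partly filled, which made the step mildly downhill. A mildly downhill step with a low barrier pointed the forecaster to a fairly early saddle, with H1 still clearly on the metal and its bond stretched only a little past a normal hydride distance.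

Now the calculation. OrbMol v2 approximates ωB97M-V/def2-TZVPD; a small network trained at that level on like steps corrected the electronic energies. Electronic energies contain no zero-point energy, while a hydrogen moves in this step. Values are gas-phase electronic energy, counted from the first minimum. The step crosses an activation barrier of 2.6 kcal/mol. The path began from a single initial conformer. The guess of 7.0 kcal/mol for the barrier came out 4.4 kcal/mol too high. The same profile gives 4.6 kcal/mol for the reverse step. In one direction, forward or back, the barrier is near the error of the method. The second minimum sits 2.0 kcal/mol below the first. The forecast of -4.0 kcal/mol for the end minus the start ended up 2.0 kcal/mol too low.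

On to the geometry, atom by atom. Rh1-H1 comes to 1.61 Å at the top, against 1.57 Å at the outset and 1.82 Å at the finish. The guess for Rh1-H1 in the transition state, 1.66 Å, proved 0.05 Å too long. Rh1-C2 runs from 2.26 Å through 2.24 Å at the top to 2.31 Å. C6-C2 goes from 1.38 Å at the outset to 1.42 Å at the top and to 1.49 Å at the finish. Rh1-C6 passes from 2.17 Å at the top to 2.07 Å at the finish. C2-H1 is 1.19 Å at the finish. The saddle-point length of C2-H1 is left out, as the method fixes it less well. Though it is not drawn, at the end H1 and C2 are still held by Rh1, an agostic contact. Rh1-P4 stands at 2.33 Å at the top, against 2.38 Å at the outset and 2.24 Å at the finish. At the top Rh1-P3 measures 2.32 Å; it is 2.29 Å at the outset and 2.37 Å at the finish.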